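What could the forecaster see? I start there. It had the two structures, the list of bonds that change, the level and the medium. It had no number from any calculation. I take the same starting point and read the drawing myself.

The reactant is `COC(OC)/[CH:6]=[CH:1]\[O:7][CH2:4]/[CH:8]=[CH:3]/C`. The product is `COC(OC)[C@H:6]([C@H:3](C)[CH:8]=[CH2:4])[CH:1]=[O:7]`. O7 sits between C1 and C4. C6 carries the dimethyl acetal group. C3 carries a methyl group. C6-C3 forms. O7-C4 breaks. Going round, I pass C6, C1, O7, C4, C8 and C3. In the product O7 belongs to an aldehyde and C4 is a terminal methylene end.

Now the forecaster's reasoning, kept short. The forecaster pictured one cyclic transition state in which both bond changes happen. It reasoned that the acetal group on C6 and the methyl group on C3 would slow the making of the new carbon-carbon bond. So the forming contact should still be rather long at the top. It thought that O7 would gain bond order to C1 on its way to the carbonyl, so that the carbon-oxygen bond would already be stretched there. The forecaster judged both partial bonds to be roughly midway in their changes. The transition state was therefore expected to be central. For the barrier, the forecaster assumed the usual range of such rearrangements. It thought the polar acetal group would take a bit off that value.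

Geometry is my next step. In the calculation the reacting atoms form a ring of six atoms, a chair. I look at the forming bond. The optimised saddle point has a C6-C3 distance of 2.42 Å at the transition state. On that contact, the forecast of 2.30 Å for C6-C3 came out 0.12 Å too short, which counts as a hit. I move to the breaking bond. The path begins with an O7-C4 distance of 1.44 Å at the reactant end of the path, and at the top the calculation finds an O7-C4 distance of 2.00 Å at the transition state. The forecast of 1.95 Å for O7-C4 came out 0.05 Å too short, which counts as a hit.

How far has each bond come? I need a definition here: by bond order is meant the Wiberg bond order in the IAO basis, by charge the IAO charge, at B3LYP-D3(BJ)/def2-SVP. With that settled, C6-C3 has made 30% of its change in bond order at the transition state, and O7-C4 has made 59% of its change in bond order. So C6-C3 is less far along than the forecaster's guess of roughly midway. I note too that on average the two forming and breaking bonds stand at 45% of their change in bond order. Where the saddle point lies along the path is the next question: the blind forecast that the transition state would be central holds: the saddle point is central.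

Only the height is left. I fix the convention before any energy: the level is ωB97M-V/def2-TZVP//B3LYP-D3(BJ)/def2-SVP in the gas phase and the energies are given in electronic energy with zero-point energy, unless something else is named; a barrier is counted from the reactant at its lowest located minimum. The other side of the reaction comes out with a -17.8 kcal/mol reaction energy in electronic energy with zero-point energy between the separate, relaxed molecules of the two sides at ωB97M-V/def2-TZVP//B3LYP-D3(BJ)/def2-SVP in the gas phase. For the climb, the computed result is a barrier of 29.9 kcal/mol in electronic energy with zero-point energy above the reactant at its lowest located minimum at ωB97M-V/def2-TZVP//B3LYP-D3(BJ)/def2-SVP in the gas phase. As to the height, the blind forecast of 26.5 kcal/mol for the barrier in electronic energy with zero-point energy above the reactant at its lowest located minimum at ωB97M-V/def2-TZVP//B3LYP-D3(BJ)/def2-SVP in the gas phase came out 3.4 kcal/mol too low.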